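The bonds to be made and broken can be read from the labelled reaction `C[CH:2](C)[c:4]1[n:8][o:9][c:5](=O)[o:6]1>>C[CH:2](C)[N:8]=[C:4]=[O:6].O=[C:5]=[O:9]`. The step drawn here, read from left to right, is a loss of carbon dioxide from a dioxazolone to an isocyanate (the Lossen type). One new bond stands on the product side, C2-N8, and three bonds are gone: C2-C4, N8-O9 and C5-O6. The reactant is a five-membered ring of two carbons, two oxygens and one nitrogen. Within it, C4 is bonded to N8 and O6, C5 to O9 and O6, and N8 to O9. C4 bears an isopropyl group, whose central carbon C2 carries two methyl groups and one hydrogen; C5 bears an exocyclic carbonyl oxygen. C2 passes from C4 to N8. The product side holds two separate molecules. The isocyanate contains the chain C2, N8, C4, O6, and in it C4-O6 rises to a double bond. Carbon dioxide consists of C5, its carbonyl oxygen and O9, and O9-C5 rises to a double bond. Each reaction energy is taken between the separate, relaxed molecules of the two sides; one set of geometries, optimised at B3LYP-D3(BJ)/def2-SVP, serves both levels; electronic energies in the gas phase are used throughout. This step's reaction energy reads -43.9 kcal/mol at B3LYP/def2-SVP and -40.5 kcal/mol at B3LYP-D3(BJ)/def2-SVP; that is a shift of +3.4 kcal/mol. Among the 256 steps counted for this class, shifts run from +3.2 kcal/mol to +4.2 kcal/mol in eight cases of ten, with a median of +3.5 kcal/mol; this step is among those counted and lies inside that span. Given a further step of the class, its reaction energy at B3LYP/def2-SVP plus 3.5 kcal/mol stands for the one at B3LYP-D3(BJ)/def2-SVP, with a margin of 0.7 kcal/mol, as far as that span reaches from the median; what the margin covers is the shift's spread among the counted steps, not the error of either level. Worked on this step, -43.9 kcal/mol plus 3.5 kcal/mol makes -40.4 kcal/mol, against -40.5 kcal/mol at B3LYP-D3(BJ)/def2-SVP; the two values lie 0.1 kcal/mol apart, inside the margin.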